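`N#C/[CH:2]=[CH:9]/[CH:1]=[CH2:5].C/[CH:6]=[CH:4]/[N+](=O)[O-]`

Six atoms carry all the bond changes here: C5, C1, C9, C2, C4 and C6, and at the saddle point they close up into a ring of six reacting atoms, in the exo arrangement. The diene is `N#C/[CH:2]=[CH:9]/[CH:1]=[CH2:5]`, with the cyano group on C2 and a plain methylene end at C5. Its partner is `C/[CH:6]=[CH:4]/[N+](=O)[O-]`, with the nitro group on C4 and the methyl group on C6. The whole step, for my own reference: `N#C/[CH:2]=[CH:9]/[CH:1]=[CH2:5].C/[CH:6]=[CH:4]/[N+](=O)[O-]>>C[C@H:6]1[CH2:5][CH:1]=[CH:9][C@@H:2](C#N)[C@@H:4]1[N+](=O)[O-]`.

Reading the drawn structures: C5-C6 forms and C2-C4 forms, so the cyano carbon ends up next to the nitro carbon in the product `C[C@H:6]1[CH2:5][CH:1]=[CH:9][C@@H:2](C#N)[C@@H:4]1[N+](=O)[O-]`. C5-C1 drops to a single bond, C9-C2 drops to a single bond, C6-C4 drops to a single bond. C1-C9 rises to a double bond. That is the bookkeeping; nothing else in either molecule is touched.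

Note to self on how the energies were obtained. The saddle point and the minima on both sides were optimised at B3LYP-D3(BJ)/def2-SVP, and the two other levels are single points on those structures. Convention for these notes: what follows is electronic energy at B3LYP-D3(BJ)/def2-SVP in the gas phase wherever nothing else is named, with each barrier counted from the separated molecules.

Questions to keep open while reading on. How high is the climb at the geometry's own level? What do the other two levels make of the same saddle point, and by how much does each number differ?

At the geometry's own level the calculation finds a 12.5 kcal/mol barrier in electronic energy above the separated molecules at B3LYP-D3(BJ)/def2-SVP in the gas phase, and alongside it a -40.1 kcal/mol reaction energy in electronic energy between the separate, relaxed molecules of the two sides at B3LYP-D3(BJ)/def2-SVP in the gas phase.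

Next level in line, same basis set: the single points yield a 23.5 kcal/mol barrier in electronic energy above the separated molecules at B3LYP/def2-SVP//B3LYP-D3(BJ)/def2-SVP in the gas phase. As a shift, going from B3LYP-D3(BJ)/def2-SVP to B3LYP/def2-SVP//B3LYP-D3(BJ)/def2-SVP, in electronic energy in the gas phase, raises the barrier, counted from the separated molecules, by 11.0 kcal/mol. The reaction energy there comes out as a -30.5 kcal/mol reaction energy in electronic energy between the separate, relaxed molecules of the two sides at B3LYP/def2-SVP//B3LYP-D3(BJ)/def2-SVP in the gas phase.

Then the third level, where the result is a 20.9 kcal/mol barrier in electronic energy above the separated molecules at ωB97X-D/def2-TZVP//B3LYP-D3(BJ)/def2-SVP in the gas phase. The product side is described by a -41.5 kcal/mol reaction energy in electronic energy between the separate, relaxed molecules of the two sides at ωB97X-D/def2-TZVP//B3LYP-D3(BJ)/def2-SVP in the gas phase. Against the starting level, going from B3LYP-D3(BJ)/def2-SVP to ωB97X-D/def2-TZVP//B3LYP-D3(BJ)/def2-SVP, in electronic energy in the gas phase, raises the barrier, counted from the separated molecules, by 8.5 kcal/mol.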